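I start with what the drawing gives me, here for the 4-nitrophenyl member: `CC[C:2]#[N+:1][CH2-:6].O=[N+]([O-])c1ccc([C:4]#[CH:5])cc1>>CC[C:2]1=[N:1][CH2:6][C:4](c2ccc([N+](=O)[O-])cc2)=[CH:5]1`. The three-atom partner is `CC[C:2]#[N+:1][CH2-:6]`. Its C2 carries an ethyl group, N1 sits in the middle with a plus charge as drawn, and C6 is a methylene end with a minus charge as drawn. The alkyne `O=[N+]([O-])c1ccc([C:4]#[CH:5])cc1` has the aryl group on C4 and a plain hydrogen on C5. Two bonds form in the same step, C2-C5 and C6-C4. What comes out is `CC[C:2]1=[N:1][CH2:6][C:4](c2ccc([N+](=O)[O-])cc2)=[CH:5]1`, a five-membered ring. In that ring C2 is drawn double to N1, and C4 is drawn double to C5.

The second reaction uses the same three-atom partner with `CC(C)(C)[C:4]#[CH:5]`. A tert-butyl group stands where the 4-nitrophenyl group stood, and nothing else differs. The group that changes sits directly on C4, a reacting atom, so it is right at one of the two new bonds.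

The forecaster reasoned that the three-atom partner would act as a nucleophile toward the empty orbital of the alkyne. The forecaster expected the 4-nitrophenyl group to pull that orbital down. The tert-butyl group should raise it and should also get in the way of C6 as it reaches C4. The forecaster expected the 4-nitrophenyl member to have the lower barrier, and it guessed a figure for the gap.

Unless something else is named, an energy here is an electronic energy at ωB97M-V/def2-TZVP on geometries from B3LYP-D3(BJ)/def2-SVP in the gas phase and a barrier is counted from the separated molecules. The blind forecast that the 4-nitrophenyl member would have the lower barrier holds: the barrier in electronic energy above the separated molecules at ωB97M-V/def2-TZVP//B3LYP-D3(BJ)/def2-SVP in the gas phase for the tert-butyl member, 10.1 kcal/mol, is higher than that for the 4-nitrophenyl member, 5.5 kcal/mol. On the size of the gap, the blind forecast of 6.0 kcal/mol for the gap by which the 4-nitrophenyl member would lie below the other, both barriers taken in electronic energy above the separated molecules at ωB97M-V/def2-TZVP//B3LYP-D3(BJ)/def2-SVP in the gas phase, came out 1.4 kcal/mol too large, which counts as a hit.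

In the calculation, the barrier in electronic energy above the separated molecules at ωB97M-V/def2-TZVP//B3LYP-D3(BJ)/def2-SVP in the gas phase of the 4-nitrophenyl member lies 4.6 kcal/mol below that of the tert-butyl member. For comparison, with the energies taken from the geometry step itself, the barrier in electronic energy above the separated molecules at B3LYP-D3(BJ)/def2-SVP in the gas phase for the tert-butyl member, 7.3 kcal/mol, is higher than that for the 4-nitrophenyl member, 0.8 kcal/mol.

Next I want to look inside the two transition states. Bond orders are Wiberg bond orders in the IAO basis and charges are IAO charges, at B3LYP-D3(BJ)/def2-SVP. The transition state is early in both members. The group stands on C4. The bond to ask about next is C6-C4, and with it C2-C5, the bond closing at the carbon that carries hydrogen. At the transition state of the tert-butyl member, C2-C5 and C6-C4 are about equally far along. For how evenly the two bonds change across the pair, the synchronicity at the transition state of the 4-nitrophenyl member, 0.67, is smaller than that at the transition state of the tert-butyl member, 0.97. The two members are about the same in the mean share of their change in bond order that the two forming bonds have made, the charge on C2 and the charge on C4, all at the transition state.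

Now the far end of the step, the finished ring. There, the reaction energy in electronic energy between the separate, relaxed molecules of the two sides at ωB97M-V/def2-TZVP//B3LYP-D3(BJ)/def2-SVP in the gas phase for the tert-butyl member, -96.5 kcal/mol, is higher than that for the 4-nitrophenyl member, -97.9 kcal/mol.

Back at the transition states, two reacting carbons remain, each without the varied group on it. At the methylene end, the charge on C6 at the transition state of the tert-butyl member, -0.27 e, is more negative than that at the transition state of the 4-nitrophenyl member, -0.24 e. At the alkyne end that carries hydrogen, the charge on C5 at the transition state of the 4-nitrophenyl member, -0.20 e, is more positive than that at the transition state of the tert-butyl member, -0.25 e.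

Does the charge on C5 go along with the barrier in this pair?

In this pair the lower barrier in electronic energy above the separated molecules at ωB97M-V/def2-TZVP//B3LYP-D3(BJ)/def2-SVP in the gas phase goes with the less negative charge on C5 at the transition state.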